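`C[Si](C)(C)O[C:6]([CH2:8][O:3][CH:1]=[CH2:5])=[CH2:9]`

Six atoms carry every change in this step: C5, C1, O3, C8, C6 and C9. In the reactant `C[Si](C)(C)O[C:6]([CH2:8][O:3][CH:1]=[CH2:5])=[CH2:9]` they stand as an open chain, running from the vinyl end C5 through C1, the ether oxygen O3 and the methylene C8 to C6, which bears the silyloxy group, and on to the terminal methylene C9.

What has to happen to reach `C[Si](C)(C)O[C:6](=[CH2:8])[CH2:9][CH2:5][CH:1]=[O:3]`? C5-C9 forms between the two chain ends, and O3-C8 breaks in the middle. C1-O3 rises to a double bond and becomes the aldehyde carbonyl, while C5-C1 drops to a single bond. On the other side C8-C6 rises to a double bond and C6-C9 drops to a single bond. The silyloxy group stays on C6 throughout, so the product again holds a silyl enol ether.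

What shape does the saddle point take? In the optimised structure the reacting atoms close a ring of six atoms, and that ring is a chair. This geometry and the minima on both sides were found at B3LYP-D3(BJ)/def2-SVP; every other level is a single point on those structures.

How high is the climb, and what is the energy change from one side to the other? A word on conventions comes before the numbers: unless something else is named, an energy here is an electronic energy at B3LYP-D3(BJ)/def2-SVP in the gas phase, and a barrier is counted from the reactant at its lowest located minimum. The calculation gives a barrier in electronic energy above the reactant at its lowest located minimum at B3LYP-D3(BJ)/def2-SVP in the gas phase that comes to 29.4 kcal/mol. For the whole step it finds a reaction energy in electronic energy between the separate, relaxed molecules of the two sides at B3LYP-D3(BJ)/def2-SVP in the gas phase that comes to -20.8 kcal/mol.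

What does PBE0-D3(BJ)/def2-TZVP make of the same structures? Its single points yield a barrier in electronic energy above the reactant at its lowest located minimum at PBE0-D3(BJ)/def2-TZVP//B3LYP-D3(BJ)/def2-SVP in the gas phase that comes to 31.2 kcal/mol, beside a reaction energy in electronic energy between the separate, relaxed molecules of the two sides at PBE0-D3(BJ)/def2-TZVP//B3LYP-D3(BJ)/def2-SVP in the gas phase that comes to -20.5 kcal/mol. As for the shift, set against B3LYP-D3(BJ)/def2-SVP, PBE0-D3(BJ)/def2-TZVP//B3LYP-D3(BJ)/def2-SVP raises the barrier, counted from the reactant at its lowest located minimum, by 1.9 kcal/mol, both in electronic energy in the gas phase.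

And M06-2X/def2-TZVP? Here the computed values are a barrier in electronic energy above the reactant at its lowest located minimum at M06-2X/def2-TZVP//B3LYP-D3(BJ)/def2-SVP in the gas phase that comes to 35.9 kcal/mol and a reaction energy in electronic energy between the separate, relaxed molecules of the two sides at M06-2X/def2-TZVP//B3LYP-D3(BJ)/def2-SVP in the gas phase that comes to -17.9 kcal/mol. Set against B3LYP-D3(BJ)/def2-SVP, M06-2X/def2-TZVP//B3LYP-D3(BJ)/def2-SVP raises the barrier, counted from the reactant at its lowest located minimum, by 6.5 kcal/mol, both in electronic energy in the gas phase.

What remains is ωB97X-D/def2-TZVP. It comes with a barrier in electronic energy above the reactant at its lowest located minimum at ωB97X-D/def2-TZVP//B3LYP-D3(BJ)/def2-SVP in the gas phase that comes to 35.1 kcal/mol and a reaction energy in electronic energy between the separate, relaxed molecules of the two sides at ωB97X-D/def2-TZVP//B3LYP-D3(BJ)/def2-SVP in the gas phase that comes to -20.9 kcal/mol. Set against B3LYP-D3(BJ)/def2-SVP, ωB97X-D/def2-TZVP//B3LYP-D3(BJ)/def2-SVP raises the barrier, counted from the reactant at its lowest located minimum, by 5.7 kcal/mol, both in electronic energy in the gas phase.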